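`CC(C)c1cc[c:9](-[c:4]2[n:2][o:7][c:1](=O)[o:5]2)s1`

Let us begin at the board with what the drawing alone tells us. C9 is a carbon of a thiophene ring and stands next to the sulfur, and an isopropyl group sits on the other carbon beside that sulfur. C9 carries C4, a member of a five-membered ring made of C4, N2, O7, C1 and O5. N2 is bonded to O7 in that ring, and C1 bears a carbonyl oxygen outside it. Here is the step as we draw it: `CC(C)c1cc[c:9](-[c:4]2[n:2][o:7][c:1](=O)[o:5]2)s1>>CC(C)c1cc[c:9]([N:2]=[C:4]=[O:5])s1.O=[C:1]=[O:7]`. As drawn, from left to right, this step is a loss of carbon dioxide from a dioxazolone to an isocyanate (the Lossen type). C9-N2 forms; C9-C4, N2-O7 and C1-O5 break. On the right of the arrow, C1 leaves with O7 and its carbonyl oxygen as carbon dioxide, and C9 now sits on N2, with N2, C4 and O5 in a row.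

What should happen, going by these structures alone? The forecaster reasoned that N2-O7 and C1-O5 should give way to release carbon dioxide and that the shift of the thiophene ring from C4 to N2 would come second, giving a path in two stages. The transition state should then arrive during the extrusion and be early. The forecaster pictured C9 bridging toward an electron-poor N2, with C9-N2 starting to form ahead of the loss of C9-C4. The forecaster expected the barrier to come from weakening a nitrogen-oxygen bond and a carbon-oxygen bond before carbon dioxide could pay anything back.

Now we walk the path. As we go, unless the sentence names something else, read every energy as electronic energy at B3LYP-D3(BJ)/def2-SVP in the gas phase and every barrier as measured from the minimum at the reactant end of the path. Throughout, by bond order is meant the Wiberg bond order in the IAO basis. Let us keep our eyes on C9 and N2, the pair that must join, and on the ring bonds N2-O7 and C1-O5. Once 1% of the stretch of the path in which the bonds change lies behind, the electronic energy at B3LYP-D3(BJ)/def2-SVP in the gas phase has come to 10.4 kcal/mol above the minimum at the reactant end of the path; C9-N2 measures 2.37 Å (bond order 0.02), C9-C4 measures 1.48 Å (1.03), N2-O7 measures 1.48 Å (0.94), C1-O5 measures 1.50 Å (0.85).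

Where on this stretch does the transition state lie? The transition state lies at 32% of the stretch of the path in which the bonds change. The blind forecast that the transition state would be early does not hold: at the transition state the four forming and breaking bonds stand, on average, at 44% of their change in bond order; under 40% counts as early and over 60% as late, so it is central; the per cent of the stretch measures something else, the place on the way.

How high is the barrier? The calculation arrives at a barrier that comes to 43.3 kcal/mol above the minimum at the reactant end of the path, in electronic energy at ωB97M-V/def2-TZVP//B3LYP-D3(BJ)/def2-SVP in the gas phase. Beside it stands a barrier that comes to 39.7 kcal/mol above the minimum at the reactant end of the path, in electronic energy at B3LYP-D3(BJ)/def2-SVP in the gas phase. The blind forecast of 29.0 kcal/mol for the barrier in electronic energy above the minimum at the reactant end of the path at B3LYP-D3(BJ)/def2-SVP in the gas phase turned out 10.7 kcal/mol too low.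

Do the bonds change together or one after the other? Along the path N2-O7 changes before C9-N2. N2 belongs to both of those bonds: N2-O7 is half changed at 25% of the stretch of the path in which the bonds change, and C9-N2 is half changed at 55% of that stretch. As for C9 and its two partners, the blind forecast that C9-N2 would change before C9-C4 along the path stays open: the calculation does not settle it. The forecast that the path would run in two stages does not hold: the path runs in one stage.

Now we return to C9, with its old partner C4 and its new partner N2, and we read the ring bonds once more. Once 99% of the stretch of the path in which the bonds change lies behind, the electronic energy at B3LYP-D3(BJ)/def2-SVP in the gas phase has come to 14.4 kcal/mol below the minimum at the reactant end of the path; C9-N2 measures 1.43 Å (bond order 0.96), C9-C4 measures 2.04 Å (0.09), N2-O7 measures 2.75 Å (0.00), C1-O5 measures 2.57 Å (0.01). The path goes on beyond the point at 99% of that stretch: the energy there is still 28.9 kcal/mol above the minimum at the product end of the path. The calculation closes with a reaction energy of -43.3 kcal/mol between the minima at the two ends of the path, in electronic energy at B3LYP-D3(BJ)/def2-SVP in the gas phase.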